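In `O=[C:1]=[C:6](Cl)Cl.C[Si](C)(C)[C:5]#[CH:3]>>C[Si](C)(C)[C:5]1=[CH:3][C:1](=O)[C:6]1(Cl)Cl`, two chlorine atoms sit on C6 of the ketene, and the neighbouring C1 carries the oxygen; on the alkyne a trimethylsilyl group sits on C5, and C3 carries a hydrogen. The step drawn here, read from left to right, is a [2+2] cycloaddition of a ketene with an alkyne to a cyclobutenone. In the ketene, C1 and C6 are joined by a double bond, and in the alkyne, C3 and C5 are joined by a triple bond. Two bonds form between the two molecules: C6-C5 joins the carbon bearing the chlorines to the carbon bearing silicon, and C1-C3 joins the carbon bearing oxygen to the carbon bearing hydrogen. C6-C1 drops to a single bond, and C3-C5 drops to a double bond. The new four-membered ring holds C1, C3, C5 and C6: C1 is now a ring carbonyl carbon, C6 a ring carbon with two chlorines, and C5 and C3 are the ends of the ring's double bond, with the trimethylsilyl group on C5 and the hydrogen on C3. On geometries from B3LYP-D3(BJ)/def2-SVP throughout: electronic energies in the gas phase, with barriers from the separated molecules. Between M06-2X/def2-TZVP and ωB97M-V/def2-TZVP this step's barrier moves by +0.1 kcal/mol: from 13.1 kcal/mol to 13.2 kcal/mol. Eight of ten of the 73 steps of its class computed alike show a move between -1.5 kcal/mol and +0.1 kcal/mol, with a median of -0.7 kcal/mol: this step lies at the upper edge of that span. Here the allowance outweighs the class's median move, -0.7 kcal/mol; for a next step of this class computed alike, add the class's median to its barrier at M06-2X/def2-TZVP and allow 0.8 kcal/mol either way for the barrier at ωB97M-V/def2-TZVP: it held in eight of ten or more of these steps. Taken as it is, this step's barrier at M06-2X/def2-TZVP misses the one at ωB97M-V/def2-TZVP by 0.1 kcal/mol; with the median added it reads 12.4 kcal/mol and misses by 0.8 kcal/mol: within the allowance; here the barrier at M06-2X/def2-TZVP taken as it is lies nearer than the sum. This step is one of the 73 steps counted.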